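Which groups stand on and next to the reacting atoms in `C[C:8]1=[C:7](c2ccncc2)[N:6](C)[C:3](=[O:4])[C:2]1=O>>C[C:8](/[C:7](c1ccncc1)=[N:6]/C)=[C:2]=O.[C-:3]#[O+:4]`? As drawn, from left to right, this step is a loss of carbon monoxide from a pyrrole-2,3-dione to an imidoylketene.

The reactant `C[C:8]1=[C:7](c2ccncc2)[N:6](C)[C:3](=[O:4])[C:2]1=O` is a five-membered ring of N6, C3, C2, C8 and C7. N6 carries a methyl group and is bonded to C3 and C7. C3 is a carbonyl carbon with O4 as its oxygen, and its neighbour C2 is another carbonyl carbon, so the two carbonyl groups stand side by side. C8 carries a methyl group. C7 carries a pyridine ring, joined through the carbon opposite the pyridine nitrogen. C8 and C7 share the one carbon-carbon double bond of the five-membered ring.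

Which bonds break? Two do, N6-C3 and C3-C2. Both belong to C3, and C3 and O4 leave the ring as the diatomic `[C-:3]#[O+:4]`, drawn with a triple bond between them, a formal negative charge on C3 and a formal positive charge on O4.

What do the remaining atoms become? They make up the open chain `C/[N:6]=[C:7](/[C:8](C)=[C:2]=O)c1ccncc1`. N6-C7 rises to a double bond, the imine unit of the product. C2-C8 rises to a double bond, and C2 is now the central carbon of the ketene unit, between C8 and its oxygen. C8-C7 drops to a single bond, the one link between these two units.

The structures are the gas-phase ones throughout, and a solvent model is laid on them in single-point calculations; each barrier stands above the reactant at its lowest located minimum; every barrier here is an electronic energy at B3LYP-D3(BJ)/def2-SVP. This step's barrier stands at 50.0 kcal/mol in the gas phase and at 54.8 kcal/mol in a conductor-like polarizable continuum model of acetonitrile; the shift with the change of medium is +4.8 kcal/mol. With 245 steps of this class counted, the median shift of the barrier is +5.1 kcal/mol; eight of ten lie between +4.0 kcal/mol and +6.0 kcal/mol; this step belongs to those counted and lies within that span. For a further step that belongs to this class, add 5.1 kcal/mol to its barrier in the gas phase to estimate the one in the conductor-like model of acetonitrile, plus or minus 1.1 kcal/mol (so far does the span reach from its median); that margin is on the change of medium alone. Worked through for this step, 50.0 kcal/mol plus 5.1 kcal/mol equals 55.1 kcal/mol; the calculation in the conductor-like model of acetonitrile gives 54.8 kcal/mol; the two lie 0.3 kcal/mol apart, inside the margin; with nothing added the gap would be 4.8 kcal/mol.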